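What can be read off the drawings before any energy is named? The reaction of the (methoxycarbonyl)methyl member is `C[C:9]#[N+:6][CH2-:3].COC(=O)C[C:1](C)=[CH2:5]>>COC(=O)C[C@@:1]1(C)[CH2:3][N:6]=[C:9](C)[CH2:5]1`. One partner, `[CH2-:3][N+:6]#[C:9]C`, is common to both members. The alkene of the (methoxycarbonyl)methyl member is `[CH2:5]=[C:1](C)CC(=O)OC`, and that of the dimethoxymethyl member is `[CH2:5]=[C:1](C)C(OC)OC`. In each alkene, C1 carries a methyl group and the group that varies, while C5 is a bare methylene end. Two bonds form, C9-C5 and C3-C1. The product holds a five-membered ring with one nitrogen in it.

The change therefore sits directly on C1, an atom that gains a bond. In one member a methylene stands between C1 and the ester group. In the other, C1 is bonded to a carbon that bears two methoxy groups.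

What should such a change do? The forecaster reasoned that the ester would stay one bond removed from C1 and could rotate away from the incoming partner. The forecaster expected the branched dimethoxymethyl group to press against that partner where C3-C1 forms. It thought that the two oxygens would give the alkene only mild electronic help. The forecaster concluded that the branching would outweigh this help and that the (methoxycarbonyl)methyl member would have the lower barrier; it also guessed a figure for the gap.

One convention has to be fixed here: unless something else is named, barriers are counted from the separated molecules and given in electronic energy, in the gas phase, at ωB97M-V/def2-TZVP//B3LYP-D3(BJ)/def2-SVP. The blind forecast that the (methoxycarbonyl)methyl member would have the lower barrier does not hold: the barrier in electronic energy above the separated molecules at ωB97M-V/def2-TZVP//B3LYP-D3(BJ)/def2-SVP in the gas phase for the dimethoxymethyl member, 6.5 kcal/mol, is lower than that for the (methoxycarbonyl)methyl member, 8.2 kcal/mol. On the size of the gap, the blind forecast of 1.5 kcal/mol for the gap by which the (methoxycarbonyl)methyl member would lie below the other, both barriers taken in electronic energy above the separated molecules at ωB97M-V/def2-TZVP//B3LYP-D3(BJ)/def2-SVP in the gas phase, came out 3.2 kcal/mol too large. How do the two barriers stand from one member to the other? The barrier in electronic energy above the separated molecules at ωB97M-V/def2-TZVP//B3LYP-D3(BJ)/def2-SVP in the gas phase of the dimethoxymethyl member lies 1.7 kcal/mol below that of the (methoxycarbonyl)methyl member.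

A barrier says nothing about the bonds themselves, so the transition states have to be examined. By bond order is meant the Wiberg bond order in the IAO basis, at B3LYP-D3(BJ)/def2-SVP. The varied group stands on C1. The bond to ask about is then C3-C1. C3-C1 at the transition state of the (methoxycarbonyl)methyl member, 2.53 Å, is shorter than that bond at the transition state of the dimethoxymethyl member, 2.57 Å.

What of the bond at the methylene end, and of the progress of the two bonds? The two members are about the same in the C9-C5 distance, the mean share of their change in bond order that the two forming bonds have made and the synchronicity, all at the transition state.

How do the two distances compare within each structure? C3-C1 at the transition state of the (methoxycarbonyl)methyl member, 2.53 Å, is longer than C9-C5, 2.41 Å, and C9-C5 at the transition state of the dimethoxymethyl member, 2.39 Å, is shorter than C3-C1, 2.57 Å. Do those distances tell the whole story of progress? C9-C5 and C3-C1 are about equally far along at the transition state of the (methoxycarbonyl)methyl member, and at the transition state of the dimethoxymethyl member, C9-C5 and C3-C1 are about equally far along.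

Where on the path do these structures stand? The transition state is early in both members.

Where does the step end? The reaction energy in electronic energy between the separate, relaxed molecules of the two sides at ωB97M-V/def2-TZVP//B3LYP-D3(BJ)/def2-SVP in the gas phase for the (methoxycarbonyl)methyl member, -79.8 kcal/mol, is lower than that for the dimethoxymethyl member, -78.2 kcal/mol.

What does the method used for the geometries give for the two barriers? The barrier in electronic energy above the separated molecules at B3LYP-D3(BJ)/def2-SVP in the gas phase for the dimethoxymethyl member, 3.4 kcal/mol, is lower than that for the (methoxycarbonyl)methyl member, 5.1 kcal/mol.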